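The nitrone `CC[N+:3](=[CH2:4])[O-:5]` carries an ethyl group on N3, and its C4 is a methylene end, bound to N3 and to two hydrogens. N3 also holds O5, which is bound to N3 alone. As drawn, N3 bears a formal positive charge and O5 a formal negative charge. The thiocarbonyl compound `C[CH:2]=[S:6]` carries a methyl group and one hydrogen on C2, and S6 is bound to C2 alone; this molecule bears no formal charge. So the two carbon ends differ as drawn: C4 has hydrogens as its only substituents, whereas C2 has a methyl group beside its hydrogen. The reaction as drawn is `CC[N+:3](=[CH2:4])[O-:5].C[CH:2]=[S:6]>>CC[N:3]1[CH2:4][S:6][C@H:2](C)[O:5]1`. The step drawn here, read from left to right, is a 1,3-dipolar cycloaddition of a nitrone to a thiocarbonyl group.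

Reading the two sides against each other gives the atoms whose surroundings change. Two bonds form. C4-S6 is a new bond that joins the methylene end of the nitrone to the sulfur, and O5-C2 is a new bond that joins the nitrone oxygen to the carbon with the methyl group. C4-N3 drops to a single bond, and S6-C2 drops to a single bond. N3-O5 is drawn single on both sides. One molecule comes from two, and every atom of both stands in the product `CC[N:3]1[CH2:4][S:6][C@H:2](C)[O:5]1`.

That product is a ring of five atoms. Read round the ring, the sequence is N3, C4, S6, C2, O5 and back to N3. The ethyl group stays on N3, which now has three single bonds, and the formal charges of N3 and O5 are gone. C4 lies between N3 and S6 and keeps its two hydrogens. S6 has C4 and C2 as its neighbours. O5 lies between N3 and C2. C2 keeps its methyl group and its hydrogen and now also holds S6 and O5, four different substituents, so it is a stereocentre, drawn here as one configuration. The reacting atoms are N3, C4, S6, C2 and O5, and at the saddle point they form a ring of five atoms, in the endo arrangement.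

How far a bond has come means the share that it has made of its change in Wiberg bond order between the path's two ends; energies are electronic, at B3LYP-D3(BJ)/def2-SVP, in the gas phase, counted from the complex of the two partners. The barrier comes to 1.6 kcal/mol, the reaction energy to -20.2 kcal/mol. The saddle point in numbers: C4-S6 2.60 Å (bond order 0.27) and O5-C2 2.05 Å (bond order 0.36). The 32 steps of its class, computed alike, have a median of 34% for how far the two forming bonds have come at the saddle point, and eight of ten lie between 28% and 39%; here it is 28% on the mean: this step lies at the lower edge of that span, within a point of its end. Halved at the median of their reaction energies, -15.2 kcal/mol, these steps show a median of 32% at the saddle points of the more downhill half and of 37% in the other half: in this class the bonds have come less far at the saddle points of the more downhill steps; this step is of the more downhill half. Over 154 classes computed alike the classes' saddle points lie at a median of 26% in the most downhill third of the classes, by their median reaction energies (-108.0 kcal/mol to -35.0 kcal/mol), of 39% in the middle third and of 51% in the third at the uphill end (-10.0 kcal/mol to +38.3 kcal/mol); this step's class, at -15.2 kcal/mol, stands in the middle third; for related steps textbooks know this direction, the more downhill the earlier the saddle point, as the Hammond postulate. In this step's class the bonds have come within 6 points of the class's median in eight of ten or more of the steps: so much to allow for on a next step of the class; less far the more downhill that next step is.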